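`CC(C)[CH2:9][C@H:5](C)[O:1][CH:8]=[O:7]>>CC(C)/[CH:9]=[CH:5]/C.[O:1]=[CH:8][OH:7]`

`CO[CH2:9][C@@H:5](C)[O:1][CH:8]=[O:7]>>CO/[CH:9]=[CH:5]/C.[O:1]=[CH:8][OH:7]`

The pair shown is made of two reactions of a single class: from left to right as drawn, an ester pyrolysis (syn elimination of an acid from a carboxylic or carbonic ester) each time.

Same in both, the isobutyl member and the methoxymethyl member: one ester on the left, its O1-C8-O7 unit bound through O1 to C5, with H9 on the neighbouring carbon C9. Right-hand side, also in both: an alkene plus formic acid, two molecules out of one. New on the right: H9-O7 forms, C9-C5 rises to a double bond, O1-C8 rises to a double bond. Gone: H9-C9 breaks, C5-O1 breaks, and the double bond C8-O7 drops to a single bond. The one change: the group on C5 is isobutyl in one member, methoxymethyl in the other. Its methylene carbon is C9 itself, so the part that differs hangs directly on an atom whose bonds change: an isopropyl group in the isobutyl member, a methoxy group through its oxygen in the methoxymethyl member. On the right-hand side it sits on C9 of the alkene, and the formic acid carries none of it.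

Lower means more negative or less positive, and a lower member is named only where the two differ by more than 1.0 kcal/mol; for both members the reaction energy is taken between the separate, relaxed molecules of the two sides, right-hand side less left-hand side; structures are not part of the comparison: reactants and products are the gas-phase ones in both media; the reaction energies compared are electronic ones, from the single level B3LYP-D3(BJ)/def2-SVP. The isobutyl member's reaction energy in the gas phase amounts to 21.4 kcal/mol, the methoxymethyl member's to 16.7 kcal/mol: a difference of 4.7 kcal/mol, and the methoxymethyl member lies lower. Taken in a conductor-like polarizable continuum model of acetonitrile, the reaction energy is 18.6 kcal/mol in the isobutyl member's case and 14.1 kcal/mol in the methoxymethyl member's, so that the methoxymethyl member lies 4.5 kcal/mol lower. Subtracting the isobutyl member's reaction energy from the methoxymethyl member's gives the energy of a formal exchange: the methoxymethyl member's reaction forwards, the isobutyl member's backwards. On going from the gas phase to the conductor-like model of acetonitrile the reaction energy of the isobutyl member shifts by -2.8 kcal/mol, the one of the methoxymethyl member by -2.6 kcal/mol; the difference between the two changes by 0.2 kcal/mol, from -4.7 kcal/mol to -4.5 kcal/mol. From 168 reactions of this class 156 pairs were formed and counted: this change of medium shifts a reaction energy by 2.9 kcal/mol and the difference within a pair by 0.3 kcal/mol, median sizes; in eight pairs out of ten the difference changes by at most 0.6 kcal/mol; ranking is possible in the gas phase for 87 pairs: in the conductor-like model of acetonitrile the ranking comes out the same in 75, opposite in none, too close to call in 12; this pair was itself counted. On a further pair from this class, the difference in the conductor-like model of acetonitrile can be put equal to the one in the gas phase, a rule that is off by 0.6 kcal/mol or less eight times out of ten; of the 87 ranked pairs the ranking survives in 75; the 0.3 kcal/mol of a difference compares with 2.9 kcal/mol for a reaction energy on its own: at least double; the accuracy of the continuum model is not what these counts test. This pair: a change of 0.2 kcal/mol in the difference, within the 0.6 kcal/mol that covers eight pairs in ten; and the methoxymethyl member keeps the lower reaction energy from the gas phase to the conductor-like model of acetonitrile.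

How often such an estimate holds was counted on some computed cases of the class; for further cases it may hold less often.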